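`COC[N:8]=[N+:2]=[N-:6].C/[CH:9]=[CH:5]/OC(F)(F)F`

Look at what sits on the reacting atoms. C5 carries the trifluoromethoxy group through its oxygen, and C9 carries a methyl group. On the azide, N8 bears the methoxymethyl group, N2 is the central nitrogen and N6 is the free terminal nitrogen. Here is the step as drawn: `COC[N:8]=[N+:2]=[N-:6].C/[CH:9]=[CH:5]/OC(F)(F)F>>COC[N:8]1[N:2]=[N:6][C@H:5](OC(F)(F)F)[C@H:9]1C`. The step drawn here, read from left to right, is a 1,3-dipolar cycloaddition of an azide to an alkene. Which bonds are new? N8-C9 and N6-C5 form, and they close a five-membered ring of N8, N2, N6, C5 and C9 in the drawn product. C9-C5 and N8-N2 each drop to a single bond.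

How high should the barrier be? The forecaster reasoned that the trifluoromethyl group would pull electron density from the ether oxygen and weaken its donation into the double bond. That should make this alkene a weaker partner than an ordinary enol ether. The forecaster expected the methyl group on C9 to hinder the carbon that must bond to N8. Both effects should push the barrier upward.

And the energy of the whole step? The forecaster reasoned that two pi bonds would be traded for two sigma bonds. It thought the azide dipole would lose its stabilization and the new ring would pay a cost for closing. It expected the net electronic energy to be clearly downhill but moderate.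

Now to the calculation, and you need a convention for it: unless something else is named, an energy here is an electronic energy at ωB97M-V/def2-TZVP on geometries from B3LYP-D3(BJ)/def2-SVP in the gas phase and a barrier is counted from the separated molecules. On that footing the calculation arrives at a 24.2 kcal/mol barrier at ωB97M-V/def2-TZVP//B3LYP-D3(BJ)/def2-SVP in the gas phase, in electronic energy, above the separated molecules. The blind forecast of 22.0 kcal/mol for the barrier in electronic energy above the separated molecules at ωB97M-V/def2-TZVP//B3LYP-D3(BJ)/def2-SVP in the gas phase lies 2.2 kcal/mol under the calculated value.

Is that the only barrier you can quote? Take the kinds of energy in turn. Include zero-point energy and you have a 25.3 kcal/mol barrier at ωB97M-V/def2-TZVP//B3LYP-D3(BJ)/def2-SVP in the gas phase, in electronic energy with zero-point energy, above the separated molecules. The enthalpy of activation is the heat content of the transition state minus that of the starting molecules, with vibrational and thermal terms added to the electronic energy. For this step you find a 24.6 kcal/mol barrier at ωB97M-V/def2-TZVP//B3LYP-D3(BJ)/def2-SVP in the gas phase, in enthalpy, above the separated molecules.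

What about free energy? The saddle point now stands at a 39.2 kcal/mol barrier at ωB97M-V/def2-TZVP//B3LYP-D3(BJ)/def2-SVP in the gas phase, in free energy (harmonic, 1 atm), above the separated molecules. A separate treatment of the low modes brings a 39.6 kcal/mol barrier at ωB97M-V/def2-TZVP//B3LYP-D3(BJ)/def2-SVP in the gas phase, in free energy (low modes after Grimme, 1 atm), above the separated molecules. Change the standard state and you meet a 37.3 kcal/mol barrier at ωB97M-V/def2-TZVP//B3LYP-D3(BJ)/def2-SVP in the gas phase, in free energy (harmonic, 1 M), above the separated molecules. Make both changes and you reach a 37.7 kcal/mol barrier at ωB97M-V/def2-TZVP//B3LYP-D3(BJ)/def2-SVP in the gas phase, in free energy (low modes after Grimme, 1 M), above the separated molecules.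

Where does the count begin? The two partners can also start out together, as a complex. From that zero the same saddle point shows a 26.9 kcal/mol barrier at ωB97M-V/def2-TZVP//B3LYP-D3(BJ)/def2-SVP in the gas phase, in electronic energy, above the complex of the two partners. In free energy this zero gives a 30.7 kcal/mol barrier at ωB97M-V/def2-TZVP//B3LYP-D3(BJ)/def2-SVP in the gas phase, in free energy (harmonic, 1 atm), above the complex of the two partners.

Where does the step lead? The path ends with a reaction energy of -25.5 kcal/mol at ωB97M-V/def2-TZVP//B3LYP-D3(BJ)/def2-SVP in the gas phase, in electronic energy, between the minima at the two ends of the path. The geometry method gives a reaction energy of -21.5 kcal/mol at B3LYP-D3(BJ)/def2-SVP in the gas phase, in electronic energy, between the minima at the two ends of the path. The two sides stand at a reaction energy of -33.7 kcal/mol at ωB97M-V/def2-TZVP//B3LYP-D3(BJ)/def2-SVP in the gas phase, in electronic energy, between the separate, relaxed molecules of the two sides. The blind forecast of -28.0 kcal/mol for the reaction energy in electronic energy between the separate, relaxed molecules of the two sides at ωB97M-V/def2-TZVP//B3LYP-D3(BJ)/def2-SVP in the gas phase lies 5.7 kcal/mol over the calculated value.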